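What can be read off the drawings before any number is asked for? The hydroxy member is `N/[C:5](O)=[C:9](\N)C[C:1](O)=[O:3]`, the amino member `N[C:1](C/[C:9](N)=[C:5](/N)O)=[O:3]`. In each, C1 is a carbonyl carbon, doubly bonded to O3, and a methylene group links it to C9. C9 bears an amino group and is doubly bonded to C5, which bears an amino and a hydroxy group. The group that varies sits on C1 itself, an atom that takes on a new bond. The remaining atoms are drawn alike in the two members.

What has to happen? C1-C9 forms, and with the methylene bridge this closes a three-membered ring. C5-O3 forms, and the four reacting atoms close a four-membered ring. C5-C9 drops to a single bond, and C1-O3 drops to a single bond. For the hydroxy member the whole change is `N/[C:5](O)=[C:9](\N)C[C:1](O)=[O:3]>>N[C@:5]1(O)[O:3][C@@:1]2(O)C[C@:9]21N`.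

What would one guess from this alone? The forecaster reasoned that the attack of the alkene carbon on the carbonyl carbon should decide the matter. It reasoned that an amino group would feed its lone pair into the carbonyl group more strongly than a hydroxy group would. The forecaster thought that the amide would therefore be the poorer target and the better stabilised starting point. Bending it toward a tetrahedral carbon was expected to cost more delocalisation than bending the acid would. The alkene part was expected to tell nothing between the members.

Barriers need a convention: energies are given in electronic energy at ωB97M-V/def2-TZVP//B3LYP-D3(BJ)/def2-SVP in the gas phase, unless something else is named, and a barrier is counted from the minimum at the reactant end of the path. With that fixed, the calculation finds that the barrier in electronic energy above the minimum at the reactant end of the path at ωB97M-V/def2-TZVP//B3LYP-D3(BJ)/def2-SVP in the gas phase of the hydroxy member and that of the amino member lie 0.1 kcal/mol apart, which counts as about the same. On the barriers of the two members: the blind forecast that the hydroxy member would have the lower barrier does not hold: the barrier in electronic energy above the minimum at the reactant end of the path at ωB97M-V/def2-TZVP//B3LYP-D3(BJ)/def2-SVP in the gas phase for the amino member, 56.8 kcal/mol, and that for the hydroxy member, 56.7 kcal/mol, are about the same.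

What do the two saddle points look like? A word on the yardstick comes before that: bond orders are Wiberg bond orders in the IAO basis, at B3LYP-D3(BJ)/def2-SVP. C1-C9 ends at the varied carbon and is the bond to ask about. According to the calculation, the two members are about the same in the C1-C9 distance and the mean share of their change in bond order that the two forming bonds have made, all at the transition state. Within each member, which forming bond has come further? The calculation finds that at the transition state of the hydroxy member, C5-O3 is less advanced than C1-C9, and that at the transition state of the amino member, C1-C9 is further along than C5-O3. Then the bond from the carbonyl oxygen: the calculation gives that C5-O3 at the transition state of the amino member, 2.05 Å, is longer than that bond at the transition state of the hydroxy member, 1.99 Å. How evenly do the bonds change? By the calculation, the synchronicity at the transition state of the amino member, 0.56, is smaller than that at the transition state of the hydroxy member, 0.63. Where on the path does each saddle point stand? The calculation finds that the transition state is late in both members. And where does the step end? The calculation gives that the reaction energy in electronic energy between the minima at the two ends of the path at ωB97M-V/def2-TZVP//B3LYP-D3(BJ)/def2-SVP in the gas phase for the hydroxy member, 47.0 kcal/mol, is higher than that for the amino member, 43.3 kcal/mol.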